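Question: what separates the two paths on which `C[C@@H]1C=C(c2ccccc2F)CC1=O` and its mirror image `C[C@H]1C=C(c2ccccc2F)CC1=O` lose carbon monoxide, one ending in the E-alkene `C=C(/C=C/C)c1ccccc1F` and the other in the Z-alkene `C=C(/C=C\C)c1ccccc1F`?

Answer. Start from the drawn ring, `C[C@@H:4]1[CH:7]=[C:3](c2ccccc2F)[CH2:5][C:6]1=[O:8]`. It has five ring atoms: C3, C4, C5, C6 and C7. C6 is the carbonyl carbon, double-bonded to O8, and its two ring neighbours are C4 and C5. C4 carries the methyl group, is the stereocentre and is also bonded to C7. C5 is a plain methylene, bonded to C3. C3 carries the fluorophenyl group, and a double bond joins it to C7.

The two reactions are `C[C@@H:4]1[CH:7]=[C:3](c2ccccc2F)[CH2:5][C:6]1=[O:8]>>C/[CH:4]=[CH:7]/[C:3](c1ccccc1F)=[CH2:5].[C-:6]#[O+:8]` and `C[C@H:4]1[CH:7]=[C:3](c2ccccc2F)[CH2:5][C:6]1=[O:8]>>C/[CH:4]=[CH:7]\[C:3](c1ccccc1F)=[CH2:5].[C-:6]#[O+:8]`. They are drawn from mirror-image reactants, but either enantiomer can take either path. The two paths share one list of bonds. C4-C6 and C5-C6 break, and C6 leaves with O8 as carbon monoxide. C4-C7 rises to a double bond, C3-C5 rises to a double bond, C6-O8 rises to a triple bond, and C7-C3 drops to a single bond. The fragment that remains is a diene with the fluorophenyl group on C3. The bonds being alike, the fork lies in the name of each path, and that name comes from the new double bond between C4 and C7. On the E-alkene path the methyl group and C3 stand trans across that bond. On the Z-alkene path they stand cis.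

From the structures alone, the forecaster reasoned that mirror-image reactants would start at identical energy and that only the transition states would tell the paths apart. The forecaster pictured the methyl group on C4 swinging outward on the E-alkene path, away from the developing diene. On the Z-alkene path the methyl group would swing inward, toward C3 and its fluorophenyl group. The forecaster argued that this inward turn would carry a penalty and would twist the developing diene. The fluorophenyl group should make that penalty greater than a bare hydrogen at C3 would. The forecaster expected that the E-alkene path would have the lower barrier, by a gap of the size that an inward against an outward methyl group would bring.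

Unless something else is named, an energy here is an electronic energy at ωB97M-V/def2-TZVP on geometries from B3LYP-D3(BJ)/def2-SVP in the gas phase, and a barrier is counted from the reactant at its lowest located minimum. The blind forecast that the E-alkene path would have the lower barrier holds: the barrier in electronic energy above the reactant at its lowest located minimum at ωB97M-V/def2-TZVP//B3LYP-D3(BJ)/def2-SVP in the gas phase on the E-alkene path, 55.6 kcal/mol, is lower than that on the Z-alkene path, 61.1 kcal/mol. As for the size of the gap, the blind forecast of 3.5 kcal/mol for the gap by which the E-alkene path would lie below the other, both barriers taken in electronic energy above the reactant at its lowest located minimum at ωB97M-V/def2-TZVP//B3LYP-D3(BJ)/def2-SVP in the gas phase, came out 2.0 kcal/mol too small, which counts as a hit. The E-alkene path is favoured over the Z-alkene path, of the paths computed, and the barrier in electronic energy above the reactant at its lowest located minimum at ωB97M-V/def2-TZVP//B3LYP-D3(BJ)/def2-SVP in the gas phase of the Z-alkene path lies 5.5 kcal/mol above that of the E-alkene path.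

Now the saddle points themselves, where bond orders join the distances. The bond orders are of Wiberg's kind, in the IAO basis, at B3LYP-D3(BJ)/def2-SVP. The transition state is central in both paths. The optimised E-alkene structure has lengths of 2.20 Å for C4-C6 and 2.03 Å for C5-C6 at the E-alkene transition state. There, C4-C6 has made 63% of its change in bond order, and C5-C6 has made 53% of its change in bond order. The optimised Z-alkene structure has lengths of 2.13 Å for C4-C6 and 2.15 Å for C5-C6 at the Z-alkene transition state. At this saddle point, C4-C6 has made 60% of its change in bond order, and C5-C6 has made 60% of its change in bond order. Read by distance, C4-C6 at the Z-alkene transition state, 2.13 Å, and C5-C6, 2.15 Å, are about the same. Read by bond order, C5-C6 and C4-C6 are about equally far along at the Z-alkene transition state.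

Side by side, the two saddle points differ at C5: C5-C6 at the Z-alkene transition state, 2.15 Å, is longer than that bond at the E-alkene transition state, 2.03 Å. In bond order, the share of its change in bond order that C5-C6 has made at the E-alkene transition state, 53%, is smaller than that at the Z-alkene transition state, 60%. For the other breaking bond, the share of its change in bond order that C4-C6 has made at the E-alkene transition state, 63%, and that at the Z-alkene transition state, 60%, are about the same.

Each path ends at its diene and carbon monoxide, and the reaction energy in electronic energy between the separate, relaxed molecules of the two sides at ωB97M-V/def2-TZVP//B3LYP-D3(BJ)/def2-SVP in the gas phase on the Z-alkene path, 27.7 kcal/mol, is higher than that on the E-alkene path, 24.9 kcal/mol. The same structures also carry barriers from the geometry method: the barrier in electronic energy above the reactant at its lowest located minimum at B3LYP-D3(BJ)/def2-SVP in the gas phase on the Z-alkene path, 59.1 kcal/mol, is higher than that on the E-alkene path, 53.9 kcal/mol. One distance remains, at the carbon that carries the methyl group: C4-C6 at the Z-alkene transition state, 2.13 Å, is shorter than that bond at the E-alkene transition state, 2.20 Å.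

Does the C4-C6 distance at the transition state go with the barrier in this pair?

In this pair the lower barrier in electronic energy above the reactant at its lowest located minimum at ωB97M-V/def2-TZVP//B3LYP-D3(BJ)/def2-SVP in the gas phase goes with the longer C4-C6 distance at the transition state.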